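Two ketenes meet the same aldehyde, `COC(C[CH:5]=[O:9])OC`, in which C5 is joined to a methylene group leading on to a carbon with two methoxy groups. The ketene is `C[CH:6]=[C:4]=O` in the methyl member and `O=[C:4]=[CH:6]Cl` in the chloro member. In each ketene C4 stands between an oxygen and C6, and the one varied group stands on C6 itself. C6 bonds to the aldehyde carbon C5 and O9 bonds to C4, so the group sits on an atom that gains a bond. C6-C5 forms and C4-O9 forms. C6-C4 drops to a single bond and C5-O9 drops to a single bond. The drawn products, `COC(C[C@H]1OC(=O)[C@@H]1C)OC` and `COC(C[C@H]1OC(=O)[C@@H]1Cl)OC`, each hold a four-membered ring of three carbons and one oxygen.

From these structures one would expect the attack of O9 on C4 to be the decisive event, and anything adding positive character at C4 should bring the barrier down. The forecaster reasoned that a chlorine on C6 would withdraw electrons inductively and make C4 a stronger electrophile. It argued that chlorine would stabilise the negative charge developing on the enolate-like fragment as O9 adds to C4. The forecaster expected a methyl group on C6 to donate electron density into the ketene and to leave C4 less electrophilic. The aldehyde partner would stay the same and should offer no compensation. The forecaster concluded that the chloro member should have the lower barrier, and it guessed a size for the gap between the two.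

Barriers are counted from the separated molecules; unless something else is named they are given in electronic energy, in the gas phase, at ωB97M-V/def2-TZVP//B3LYP-D3(BJ)/def2-SVP. The blind forecast that the chloro member would have the lower barrier holds: the barrier in electronic energy above the separated molecules at ωB97M-V/def2-TZVP//B3LYP-D3(BJ)/def2-SVP in the gas phase for the chloro member, 15.9 kcal/mol, is lower than that for the methyl member, 23.2 kcal/mol. On the size of the difference, the blind forecast of 3.5 kcal/mol for the gap by which the chloro member would lie below the other, both barriers taken in electronic energy above the separated molecules at ωB97M-V/def2-TZVP//B3LYP-D3(BJ)/def2-SVP in the gas phase, came out 3.8 kcal/mol too small. Going from the methyl group to the chloro group on C6, the barrier in electronic energy above the separated molecules at ωB97M-V/def2-TZVP//B3LYP-D3(BJ)/def2-SVP in the gas phase of the chloro member lies 7.3 kcal/mol below that of the methyl member.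

What do the two transition states look like? The varied group stands on C6. The next bond to ask about is C6-C5. The optimised structures have C6-C5 at 2.44 Å and C4-O9 at 1.66 Å at the transition state of the methyl member, against C6-C5 at 2.41 Å and C4-O9 at 1.70 Å at the transition state of the chloro member. By bond order is meant the Wiberg bond order in the IAO basis, at B3LYP-D3(BJ)/def2-SVP. The two members are about the same in the C6-C5 distance, the share of its change in bond order that C6-C5 has made and the share of its change in bond order that C4-O9 has made, all at the transition state. The bond that O9 makes to the ketene comes next: C4-O9 at the transition state of the methyl member, 1.66 Å, is shorter than that bond at the transition state of the chloro member, 1.70 Å. At the end of the step, the reaction energy in electronic energy between the separate, relaxed molecules of the two sides at ωB97M-V/def2-TZVP//B3LYP-D3(BJ)/def2-SVP in the gas phase for the chloro member, -40.0 kcal/mol, is lower than that for the methyl member, -36.5 kcal/mol. For the barriers once more, the barrier in electronic energy above the separated molecules at B3LYP-D3(BJ)/def2-SVP in the gas phase for the chloro member, 10.1 kcal/mol, is lower than that for the methyl member, 17.8 kcal/mol.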